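Which bonds have to be made and broken in `C1C[N+:8]([O-:9])=[CH:7]C1.C1COC(C[C:5]#[CH:2])O1>>C1C[N:8]2[O:9][CH:2]=[C:5](CC3OCCO3)[C@@H:7]2C1`? C7-C5 and O9-C2 are the two that form, and no bond in the drawing breaks outright. C7-N8, double in the nitrone, drops to a single bond. C5-C2 is drawn triple on the left of the arrow and double on the right. As drawn, from left to right, this step is a 1,3-dipolar cycloaddition of a nitrone to an alkyne.

What do the structures say about the partners? The nitrone holds N8 and C7 in a ring of five atoms, and O9 stands on N8, with a negative formal charge on O9 and a positive one on N8. In the alkyne, C2 is the end of the triple bond and carries its hydrogen. C5 bears a methylene link to a second ring of five atoms, which has two oxygens and keeps its bonds as drawn. In the product, C7, N8, O9, C2 and C5 make up a new ring of five atoms, fused to the old one through N8 and C7.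

What has to be known next is the saddle point between these structures. It was optimised, with the minima on both sides, at B3LYP-D3(BJ)/def2-SVP in the gas phase. At that saddle point the reacting atoms form a ring of five atoms. Every other level here is a single point on those optimised structures. Two questions stay open: how high is the barrier at each level, and how far does each figure stand from that of the level that produced the structures?

Unless something else is named, barriers are counted from the separated molecules and given in electronic energy, in the gas phase, at B3LYP-D3(BJ)/def2-SVP. Starting from there, the calculation arrives at a barrier of 6.9 kcal/mol in electronic energy above the separated molecules at B3LYP-D3(BJ)/def2-SVP in the gas phase. The step as a whole has a -50.9 kcal/mol reaction energy in electronic energy between the separate, relaxed molecules of the two sides at B3LYP-D3(BJ)/def2-SVP in the gas phase.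

Can that figure be trusted to stay put once the level changes? On the optimised structures a first single point yields a barrier of 14.9 kcal/mol in electronic energy above the separated molecules at B3LYP/6-31G(d)//B3LYP-D3(BJ)/def2-SVP in the gas phase. For the whole step this single point has a -44.1 kcal/mol reaction energy in electronic energy between the separate, relaxed molecules of the two sides at B3LYP/6-31G(d)//B3LYP-D3(BJ)/def2-SVP in the gas phase. How large is the shift? In electronic energy in the gas phase, the change from B3LYP-D3(BJ)/def2-SVP to B3LYP/6-31G(d)//B3LYP-D3(BJ)/def2-SVP raises the barrier, counted from the separated molecules, by 8.0 kcal/mol.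

A sceptic then asks for another single point, and it comes to a barrier of 12.2 kcal/mol in electronic energy above the separated molecules at M06-2X/6-311+G(d,p)//B3LYP-D3(BJ)/def2-SVP in the gas phase. The whole step stands at a -49.6 kcal/mol reaction energy in electronic energy between the separate, relaxed molecules of the two sides at M06-2X/6-311+G(d,p)//B3LYP-D3(BJ)/def2-SVP in the gas phase. And the shift? In electronic energy in the gas phase, the change from B3LYP-D3(BJ)/def2-SVP to M06-2X/6-311+G(d,p)//B3LYP-D3(BJ)/def2-SVP raises the barrier, counted from the separated molecules, by 5.3 kcal/mol.

A further single point on the same structures yields a barrier of 13.2 kcal/mol in electronic energy above the separated molecules at ωB97X-D/6-311+G(d,p)//B3LYP-D3(BJ)/def2-SVP in the gas phase. For the reaction there is a -48.9 kcal/mol reaction energy in electronic energy between the separate, relaxed molecules of the two sides at ωB97X-D/6-311+G(d,p)//B3LYP-D3(BJ)/def2-SVP in the gas phase. In electronic energy in the gas phase, the change from B3LYP-D3(BJ)/def2-SVP to ωB97X-D/6-311+G(d,p)//B3LYP-D3(BJ)/def2-SVP raises the barrier, counted from the separated molecules, by 6.3 kcal/mol.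

The last single point to ask about returns a barrier of 14.8 kcal/mol in electronic energy above the separated molecules at ωB97X-D/def2-TZVP//B3LYP-D3(BJ)/def2-SVP in the gas phase. The reaction comes with a -47.8 kcal/mol reaction energy in electronic energy between the separate, relaxed molecules of the two sides at ωB97X-D/def2-TZVP//B3LYP-D3(BJ)/def2-SVP in the gas phase. In electronic energy in the gas phase, the change from B3LYP-D3(BJ)/def2-SVP to ωB97X-D/def2-TZVP//B3LYP-D3(BJ)/def2-SVP raises the barrier, counted from the separated molecules, by 7.9 kcal/mol.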